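The question is which bonds change, between which atoms, in `CC(C)O[C:7]([O:9][CH2:2][CH:4]=[CH2:8])=[CH2:5]>>CC(C)O[C:7](=[O:9])[CH2:5][CH2:8][CH:4]=[CH2:2]`, and what sits at the reacting atoms.

In the reactant `[CH2:8]=[CH:4][CH2:2][O:9][C:7](=[CH2:5])OC(C)C`, C7 carries three groups: an isopropoxy group, the methylene C5 through a double bond, and O9. O9 joins C7 to an allyl chain. Its methylene C2 is bonded to the methine C4, and C4 is doubly bonded to the methylene end C8. The six atoms C5, C7, O9, C2, C4 and C8 thus run as one chain from one methylene end to the other. The isopropoxy group is the one substituent on that chain, and it stands on C7; every other position of the chain bears hydrogen alone, apart from O9, which bears none. The step drawn here, read from left to right, is a Claisen-type [3,3]-sigmatropic rearrangement of an allyl vinyl or allyl aryl ether, sulfide or amine.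

The two methylene ends of the chain are not the two ends that stay apart: C5-C8 forms and joins them. O9-C2 breaks, and the allyl chain is lost from the oxygen at that point. C7-O9 rises to a double bond, while C5-C7 drops to a single bond. C2-C4 rises to a double bond, while C4-C8 drops to a single bond. The isopropoxy oxygen stays bonded to C7 throughout. At the saddle point the six reacting atoms form a ring of six atoms, in the shape of a chair. The product `[CH2:2]=[CH:4][CH2:8][CH2:5][C:7](=[O:9])OC(C)C` is an isopropyl ester: C7 now bears the carbonyl oxygen O9, and the new C5-C8 bond links two methylene groups, with C8 bonded to C4 and the chain ending in the new terminal double bond at C2.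

Both barriers are electronic energies in the gas phase, counted from the reactant at its lowest located minimum, on geometries from B3LYP-D3(BJ)/def2-SVP. Between M06-2X/def2-TZVP and ωB97M-V/def2-TZVP this step's barrier moves by -0.8 kcal/mol: from 24.7 kcal/mol to 23.9 kcal/mol. Over 2,091 steps of the class, computed alike, that change has a median of -1.1 kcal/mol; its middle eight tenths run from -1.6 kcal/mol to -0.2 kcal/mol: this step lies inside that span. In eight of ten or more of these steps the class's median, added to the barrier at M06-2X/def2-TZVP, gave the barrier at ωB97M-V/def2-TZVP to within 0.9 kcal/mol: on a next step of the class computed alike allow for that much. Tried on this step: 23.6 kcal/mol expected, 23.9 kcal/mol found at ωB97M-V/def2-TZVP: off by 0.3 kcal/mol, inside the allowance.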